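How far along its path from these two molecules to their product does the saddle point of this step lie?

Let us start at the reactant end of the path, where the two molecules lie side by side and every bond is still as drawn. The reaction as drawn is `FC(F)(F)[C:6]#[N+:4][O-:8].C[C:2]1=[CH:1]C1>>C[C@:2]12C[C@H:1]1[C:6](C(F)(F)F)=[N:4][O:8]2`. The step drawn here, read from left to right, is a 1,3-dipolar cycloaddition of a nitrile oxide to an alkene.

Take the nitrile oxide, `FC(F)(F)[C:6]#[N+:4][O-:8]`, atom by atom. C6 carries a trifluoromethyl group and is joined to N4 by a triple bond. N4 carries the formal positive charge and is joined by a single bond to O8, which carries the formal negative charge. The two ends of this chain that are open for new bonds are C6 and O8.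

Now the alkene, `C[C:2]1=[CH:1]C1`, a methylcyclopropene. Its double bond is C1-C2, and both of these atoms are members of a three-membered carbon ring. C2 bears a methyl group, C1 bears one hydrogen, and the third ring atom is a methylene carbon bonded to both of them.

Next, read across the arrow to the product, `C[C@:2]12C[C@H:1]1[C:6](C(F)(F)F)=[N:4][O:8]2`. Two bonds form between the molecules: C6-C1 forms, joining the carbon end of the nitrile oxide to the hydrogen-bearing alkene carbon, and O8-C2 forms, joining the oxygen end to the methyl-bearing alkene carbon. C1-C2 drops to a single bond. C6-N4 drops to a double bond. The formal charges are gone from the drawn product.

Look at each reacting carbon in the product. C2 now holds its methyl group, O8, C1 and the methylene carbon. C1 holds its hydrogen, C6, C2 and the methylene carbon. C6 still bears the trifluoromethyl group, and the methylene carbon still bridges C1 and C2. The drawn product has a three-membered carbon ring, with C1-C2 as one of its sides.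

Between these two ends lies the saddle point, where the reacting atoms C6, N4, O8, C2 and C1 form a ring of five atoms.

Energies are electronic, at B3LYP-D3(BJ)/def2-SVP in the gas phase, counted from the complex of the two partners; how far a bond has come means the share made of its change in Wiberg bond order between the path's two ends. 9.5 kcal/mol up to the saddle point, -68.7 kcal/mol from end to end of the path. The saddle point in numbers: C6-C1 2.27 Å (bond order 0.23) and O8-C2 2.61 Å (bond order 0.13). At the saddle point the two forming bonds have come 18% of their way on the mean; its class, 1,461 steps computed alike, has a median of 26%, with eight of ten from 21% to 31%: this step lies under the lower end of that span. Of these steps the half with a reaction energy of -34.6 kcal/mol or under has its saddle points at a median of 24%, the other half at 29%: in this class the bonds have come less far at the saddle points of the more downhill steps; this step is of the more downhill half. Taken class by class, 87 classes computed alike: the classes' saddle points lie at a median of 27% in the third with the most downhill median reaction energies (-107.9 kcal/mol to -31.5 kcal/mol), 39% in the middle third, 51% in the third at the uphill end (-9.5 kcal/mol to +39.7 kcal/mol); this step's class, at -34.6 kcal/mol, belongs to the first third; for related steps textbooks know this direction, the more downhill the earlier the saddle point, as the Hammond postulate. A next step of this step's class has 5 points to allow for around the class's median: eight of ten or more of its steps keep within that; less far the more downhill that next step is. With the geometries unchanged, a better level, ωB97M-V/def2-TZVP, gives this step a reaction energy of -78.5 kcal/mol. At ωB97M-V/def2-TZVP the median reaction energy for this step's class would be about -45 kcal/mol in place of -34.6 kcal/mol.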